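`[CH:6]#[N+:1][CH2-:2].c1coc([C:7]#[CH:4])c1>>c1coc([C:7]2=[CH:4][CH2:2][N:1]=[CH:6]2)c1`

`c1ccc([C:6]#[N+:1][CH2-:2])cc1.c1coc([C:7]#[CH:4])c1>>c1ccc([C:6]2=[N:1][CH2:2][CH:4]=[C:7]2c2ccco2)cc1`

The two reactions shown share their class: either one, taken from left to right as drawn, is a 1,3-dipolar cycloaddition of a nitrile ylide to an alkyne.

Both reactions have the same alkyne on the left-hand side: C7 carries a furan ring, bonded through the ring carbon next to the ring oxygen, and the terminal carbon C4 carries a hydrogen. Beside the alkyne stands, in each reaction, a nitrile ylide with the three-atom chain C6, N1, C2. C6 is triply bonded to N1, N1 bears a positive formal charge, and C2 is a methylene end with a negative formal charge.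

The right-hand side of each reaction is one uncharged molecule, with a five-membered ring made up of C6, N1, C2, C4 and C7. That ring contains two new bonds, C6-C7 and C2-C4, and each joins a carbon of the ylide to a carbon of the alkyne. No pair of atoms bonded on the left-hand side is unbonded on the right-hand side. C7-C4 is a triple bond on the left-hand side and a double bond in the ring, and the carbon-nitrogen triple bond of the ylide likewise appears as a carbon-nitrogen double bond in the ring.

The one group that is changed stands on C6: a hydrogen in the hydrogen member, a phenyl ring in the phenyl member. On both sides of each reaction it is bonded directly to C6, an atom whose bonds change.

A reaction energy is, for both members, the difference between the separate, relaxed molecules of the two sides, left-hand side subtracted from right-hand side; the four numbers rest on the structures optimised at B3LYP-D3(BJ)/def2-SVP, on which the harmonic frequencies are computed at the same level; neither the level nor the medium changes: each number is a reaction energy at B3LYP-D3(BJ)/def2-SVP in the gas phase; which member has the lower, that is the more negative, reaction energy is said only for differences above 1.0 kcal/mol; a molecule's zero-point-corrected energy takes in, beside the electronic energy, the energy that its harmonic vibrations keep at absolute zero.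

In electronic energy, -94.8 kcal/mol is computed as the reaction energy of the hydrogen member, -92.8 kcal/mol as that of the phenyl member, so that the hydrogen member lies 2.0 kcal/mol lower.

The hydrogen member has a reaction energy of -88.5 kcal/mol in the zero-point-corrected energy, the phenyl member one of -87.3 kcal/mol: a difference of 1.2 kcal/mol, and the hydrogen member lies lower.

The difference, the phenyl member's reaction energy less the hydrogen member's, is itself a reaction energy: that of a formal exchange, the phenyl member's reaction run forwards and the hydrogen member's run backwards.

On going from electronic energy to the zero-point-corrected energy the reaction energy of the hydrogen member shifts by +6.3 kcal/mol, the one of the phenyl member by +5.5 kcal/mol: the difference goes from +2.0 kcal/mol to +1.2 kcal/mol, a change of 0.8 kcal/mol.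

In this class, where 175 pairs of 187 reactions are counted, one reaction energy shifts by 5.7 kcal/mol and a pair's difference by 0.1 kcal/mol (median sizes); in eight pairs out of ten the difference changes by 0.7 kcal/mol at most; ranking is possible in electronic energy for 99 pairs: in the zero-point-corrected energy the ranking comes out the same in 93, opposite in none, too close to call in 6; that count includes this pair.

Given a further pair from this class, the difference in electronic energy serves as the estimate in the zero-point-corrected energy, to within 0.7 kcal/mol eight times out of ten; the lower member stays the lower in 93 of 99 pairs that can be ranked; for a single reaction energy the median shift is 5.7 kcal/mol, two times the difference's 0.1 kcal/mol or more; agreement between the two settings is counted; the accuracy of the harmonic treatment is a separate matter.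

Carried over unchanged, this pair's difference would be off by 0.8 kcal/mol, outside the 0.7 kcal/mol allowed; in electronic energy as in the zero-point-corrected energy, the lower reaction energy belongs to the hydrogen member.

How often such an estimate holds was counted on some computed cases of the class; for further cases it may hold less often.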